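I start with what the forecaster could see. It could see the two structures, the bonds that change, the level and the medium. It could see no number of the calculation. I look at the same drawing: `CC(=O)OCc1cc(C)[c:5]([N:1]=[N+:3]=[N-:4])[n:6]c1>>CC(=O)OCc1cc(C)[c:5]2[n:6](c1)[n:4][n:3][n:1]2`. The step drawn here, read from left to right, is an azide-tetrazole ring closure.

I read the left side first. The molecule has a six-membered ring. The azide chain hangs on C5 through N1, and it runs N1, N3, N4. N6 is the ring nitrogen beside C5. A methyl group stands on the ring carbon at the other side of C5. An ester-bearing methylene group stands further round the ring. Now the right side. N6-N4 forms. Nothing breaks in the drawing. The molecule keeps all its atoms and gains a new five-membered ring, fused to the old one.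

Now the forecaster's reasoning. The forecaster pictured the azide bending toward N6, with N4 as the end that bonds. It expected that bending to cost energy. It thought the ester-bearing group would withdraw weakly and make N6 a poorer partner, which should raise the barrier a little. The methyl group beside C5 would give no help. From these points it reasoned toward one figure for the barrier. For the new bond, the forecaster expected a weak partial link at the saddle point. It reasoned that azide bending would be the main reorganisation there, and that N6-N4 would still be long. The forecaster concluded that the bending already required would make the transition state central.

Three items to check, then: the barrier, the new bond, the look of the saddle point. Before any energy I fix the terms: here the level is ωB97M-V/def2-TZVP//B3LYP-D3(BJ)/def2-SVP in the gas phase, energies are told in electronic energy and a barrier is measured from the reactant at its lowest located minimum, save where something else is named.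

How high is the climb? The calculation gives a 19.6 kcal/mol barrier at ωB97M-V/def2-TZVP//B3LYP-D3(BJ)/def2-SVP in the gas phase, in electronic energy, above the reactant at its lowest located minimum. The blind forecast of 21.0 kcal/mol for the barrier in electronic energy above the reactant at its lowest located minimum at ωB97M-V/def2-TZVP//B3LYP-D3(BJ)/def2-SVP in the gas phase came out 1.4 kcal/mol too high, which counts as a hit. The other end of the path comes next, with a -5.4 kcal/mol reaction energy at ωB97M-V/def2-TZVP//B3LYP-D3(BJ)/def2-SVP in the gas phase, in electronic energy, between the reactant and the product, each at its lowest located minimum. In the calculation, the path runs in one stage.

Now the new bond. The optimised structure has N6-N4 at 1.99 Å at the transition state. The forecast of 2.05 Å for N6-N4 came out 0.06 Å too long, which counts as a hit. The closed ring carries N6-N4 at 1.35 Å at the product end of the path.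

I want a second measure, for the electrons: the bond orders are of Wiberg's kind, in the IAO basis and the charges are IAO charges, at B3LYP-D3(BJ)/def2-SVP. At the saddle point I read N6-N4 with a bond order of 0.44 at the transition state, C5-N1 with a bond order of 1.18 and N3-N4 with a bond order of 2.10. The charges come in pairs. The ring nitrogen has N6 with a charge of -0.31 e at the reactant end of the path and N6 with a charge of -0.18 e at the transition state. Its partner has N4 with a charge of -0.13 e at the reactant end of the path and N4 with a charge of -0.07 e at the transition state.

One question remains, the position of the saddle point. N6-N4 stands at 36% of its change in bond order. On that position, the blind forecast that the transition state would be central does not hold: the transition state is early.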